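On seeing the structures, the forecaster pictured one cyclic movement of atoms. The reaction as drawn is `COC(OC)[S@@:2]([S:3][CH2:9]C)=[O:4]>>C[CH:9]=[S:3].COC(OC)[S:2][OH:4]`. As drawn, from left to right, this step is a syn elimination of a thiosulfinate over five centres, giving a thiocarbonyl compound and a sulfenic acid.

Read from the left, the reactant carries a dimethoxymethyl group on S2, and S2 also bears O4 as its sulfinyl oxygen and S3 as its sulfur neighbour. S3 is joined to C9, which holds a methyl group and H9. Read against the right side, H9-C9 and S3-S2 break and H9-O4 forms, while C9-S3 rises to a double bond and S2-O4 drops to a single bond.

The forecaster pictured O4 as an internal base that would pluck H9 from C9 across a ring of five atoms. It reasoned that S3-S2 would rupture in the same movement. The height of the barrier was thought to depend on opposing factors. The forecaster argued that a sulfur-sulfur bond would be easy to stretch. It also reasoned that the new carbon-sulfur double bond would be weak, and that the driving force would be small for that reason. The forecaster thought that pulling H9 across to O4 would carry a geometric cost in the ring. The forecaster judged this balance sufficient for a definite figure for the barrier.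

For the geometry, the forecaster expected a clear stretch in H9-C9, with H9 moving toward O4. It expected S3-S2 to be stretched and still short of being severed. The forecaster reasoned that the breaking and forming bonds would all stand at a like stage. It concluded that the transition state would be central.

Now the calculated path. The path runs in one stage. The bond from C9 to H9 is the place to begin. The optimised structures have H9-C9 measuring 1.10 Å at the reactant end of the path, and then H9-C9 measuring 1.37 Å at the transition state. The forecast of 1.35 Å for H9-C9 came out 0.02 Å too short, which counts as a hit. On the oxygen side, the saddle point has H9-O4 measuring 1.22 Å, and the path ends with H9-O4 measuring 0.98 Å at the product end of the path.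

The sulfur-sulfur bond comes next. The path opens with S3-S2 measuring 2.21 Å at the reactant end of the path, and the saddle point has S3-S2 measuring 2.59 Å at the transition state. The forecast of 2.62 Å for S3-S2 came out 0.03 Å too long, which counts as a hit.

How far has each bond come at the saddle point? By bond order is meant the Wiberg bond order in the IAO basis, by charge the IAO charge, at B3LYP-D3(BJ)/def2-SVP. The three bonds that form or break stand at an H9-O4 bond order of 0.46 at the transition state, an H9-C9 bond order of 0.42 and an S3-S2 bond order of 0.40. The two bonds of changing drawn order show a C9-S3 bond order of 1.37 and an S2-O4 bond order of 1.11. The bond order of H9-C9 at the transition state, 0.42, and that of S3-S2, 0.40, are about the same.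

What happens to the charges on the atoms of the ring? The sulfinyl sulfur has 0.89 e on S2 at the reactant end of the path, and then 0.60 e on S2 at the transition state. Its oxygen has -0.81 e on O4 at the reactant end of the path, and then -0.63 e on O4 at the transition state. The migrating atom has 0.16 e on H9 at the reactant end of the path, and then 0.24 e on H9 at the transition state.

The hydrogen transfer can now be read on its own. Along the path H9-C9 and H9-O4 change together, and H9-C9 and H9-O4 are about equally far along at the transition state. H9-O4 has covered 55% of the way to its product bond order at the transition state, and H9-C9 has covered 55% of the way to its product bond order. For the sulfur-sulfur bond, S3-S2 has covered 50% of the way to its product bond order. On average the three forming and breaking bonds stand at 54% of their change in bond order. The same structure has a synchronicity of 0.97 at the transition state. On the look of the transition state, the blind forecast that the transition state would be central holds: the saddle point is central.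

How high is the climb? Unless something else is named, an energy here is an electronic energy at ωB97M-V/def2-TZVP on geometries from B3LYP-D3(BJ)/def2-SVP in the gas phase and a barrier is counted from the reactant at its lowest located minimum. For the whole step, the calculation arrives at a 17.2 kcal/mol reaction energy between the separate, relaxed molecules of the two sides, in electronic energy at ωB97M-V/def2-TZVP//B3LYP-D3(BJ)/def2-SVP in the gas phase. At B3LYP-D3(BJ)/def2-SVP, in electronic energy, the SMD (solvation model based on density) continuum model of toluene in place of the gas phase moves the barrier, counted from the reactant at its lowest located minimum, by 0.1 kcal/mol: the two values count as about the same. Likewise, at B3LYP-D3(BJ)/def2-SVP, in electronic energy, the SMD (solvation model based on density) continuum model of acetonitrile in place of the gas phase moves the barrier, counted from the reactant at its lowest located minimum, by 0.6 kcal/mol: the two values count as about the same. Across the functionals, one set of structures, the saddle point and the minima on both sides as optimised at B3LYP-D3(BJ)/def2-SVP, gives a barrier in electronic energy above the reactant at its lowest located minimum in the gas phase of 16.5 kcal/mol at B3LYP-D3(BJ)/def2-SVP, 21.6 kcal/mol at B3LYP-D3(BJ)/6-31G(d), 26.0 kcal/mol at M06-2X/def2-TZVP, 16.6 kcal/mol at PBE0-D3(BJ)/def2-SVP and 28.2 kcal/mol at ωB97M-V/def2-TZVP. The blind forecast of 27.0 kcal/mol for the barrier in electronic energy above the reactant at its lowest located minimum at ωB97M-V/def2-TZVP//B3LYP-D3(BJ)/def2-SVP in the gas phase came out 1.2 kcal/mol too low, which counts as a hit.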